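Groups on the reacting atoms, read off the drawing. In the nitrone `CC/[CH:3]=[N+:4](/C)[O-:9]`, C3 carries an ethyl group and one hydrogen and is double-bonded to N4; N4 carries a methyl group and a formal positive charge, and O9, bonded to N4, carries the formal negative charge. In the alkyne `CC(=O)[C:2]#[CH:5]`, C2 carries an acetyl group, C5 carries a hydrogen, and the two are triple-bonded. The product side is one molecule, `CC[C@@H:3]1[N:4](C)[O:9][CH:5]=[C:2]1C(C)=O`. The step drawn here, read from left to right, is a 1,3-dipolar cycloaddition of a nitrone to an alkyne.

Note to self on the product: it is a five-membered ring, running C3, N4, O9, C5, C2, with no formal charges. Two bonds are new. C3-C2 forms, joining the ethyl-bearing carbon to the acetyl-bearing carbon, and O9-C5 forms, joining the oxygen to the alkyne carbon with the hydrogen. No bond is gone outright. C3-N4 drops to a single bond. C2-C5 drops to a double bond, and that double bond is part of the ring, with the acetyl group on C2. C3 now has four different neighbours (ethyl, hydrogen, N4, C2), and the product is drawn with one configuration at that centre.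

One set of geometries, optimised at B3LYP-D3(BJ)/def2-SVP, serves both levels; the comparison is of electronic energies in the gas phase; each reaction energy is taken between the separate, relaxed molecules of the two sides. The reaction energy of this step is -58.2 kcal/mol at B3LYP-D3(BJ)/def2-SVP, -49.9 kcal/mol at B3LYP-D3(BJ)/def2-TZVP; that is a shift of +8.3 kcal/mol. Among the 416 steps counted for this class, the median shift is +7.6 kcal/mol, with eight of ten between +6.4 kcal/mol and +8.9 kcal/mol; this step, one of those counted, lies inside that span. For a further step in this class, add 7.6 kcal/mol to its reaction energy at B3LYP-D3(BJ)/def2-SVP to estimate the one at B3LYP-D3(BJ)/def2-TZVP, usually to within 1.3 kcal/mol, as far as that span reaches from the median; that margin is on the change of level alone. Applied to this step, the rule turns -58.2 kcal/mol into -50.6 kcal/mol (plus 7.6 kcal/mol); the calculation at B3LYP-D3(BJ)/def2-TZVP has -49.9 kcal/mol, 0.7 kcal/mol away, inside the margin.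

How often such an estimate holds was counted on some computed cases of the class; for further cases it may hold less often.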